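The reactant on the left, `FC(F)(F)[C:5]#[N+:4][S-:6]`, carries a trifluoromethyl group on C5, and C5 is triply bonded to N4. N4 bears a formal positive charge and is joined to S6, which bears a formal negative charge. The other reactant, `C[N:8]=[CH2:2]`, has a methyl group on N8 and a double bond from N8 to C2, and C2 is a methylene end with two hydrogens. The reaction as drawn is `FC(F)(F)[C:5]#[N+:4][S-:6].C[N:8]=[CH2:2]>>C[N:8]1[S:6][N:4]=[C:5](C(F)(F)F)[CH2:2]1`. Of the reacting atoms, C5 thus carries the trifluoromethyl group and N8 the methyl group, while S6 and N4 carry no further group. Every atom of the left side stands on the right, and none is lost.

In the drawing, C5-C2 and S6-N8 are the new bonds. C5-C2 joins the nitrile carbon to the methylene end of the imine, and S6-N8 joins the sulfur to the imine nitrogen. C2-N8 drops to a single bond, and C5-N4, triple on the left, stands double on the right. The product as drawn contains a five-membered ring of sulfur, two nitrogens and two carbons, with the methyl carbon and the trifluoromethyl carbon outside it.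

The step drawn here, read from left to right, is a 1,3-dipolar cycloaddition of a nitrile sulfide to an imine. This way round is one of two ways in which these two partners could add; calculation alone does not settle which way such partners take in an experiment.

What the drawings leave open is where the transition state lies on the way to this ring and how high the barrier stands. Unless something else is named, an energy here is an electronic energy at B3LYP-D3(BJ)/def2-SVP in the gas phase and a barrier is counted from the complex of the two partners. Bond orders are Wiberg bond orders in the IAO basis.

Where does the transition state lie? The transition state lies at 34% of the stretch of the path in which the bonds change. For C5-C2 and S6-N8, the point at 34% of the stretch of the path in which the bonds change has an electronic energy at B3LYP-D3(BJ)/def2-SVP in the gas phase of 14.6 kcal/mol above the complex of the two partners, with 2.13 Å for C5-C2 (bond order 0.33), 2.70 Å for S6-N8 (0.24).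

How high is the barrier of this step? The calculation gives a 14.6 kcal/mol barrier at B3LYP-D3(BJ)/def2-SVP in the gas phase, in electronic energy, above the complex of the two partners. Right beside it stands a 16.9 kcal/mol barrier at ωB97M-V/def2-TZVP//B3LYP-D3(BJ)/def2-SVP in the gas phase, in electronic energy, above the complex of the two partners.

Does this transition state count as early or late? Early or late is judged here by the bond orders: on average the two forming bonds have come 29% of their way at the transition state (early under 40%, late over 60%), which makes it early; the place on the way, in per cent of the stretch, is a second measure. Along the path the bonds change in one stage.

Then attention returns to C5-C2 and S6-N8, where the point at 73% of the stretch of the path in which the bonds change has an electronic energy at B3LYP-D3(BJ)/def2-SVP in the gas phase of 6.2 kcal/mol below the complex of the two partners, with 1.59 Å for C5-C2 (bond order 0.91), 2.35 Å for S6-N8 (0.70). At 73% of that stretch the path is not yet at its end: the energy there lies 24.6 kcal/mol above the minimum at the product end of the path. Overall the step carries a -30.8 kcal/mol reaction energy at B3LYP-D3(BJ)/def2-SVP in the gas phase, in electronic energy, between the minima at the two ends of the path. On the same geometries the more reliable ωB97M-V/def2-TZVP gives this step a reaction energy of -44.1 kcal/mol.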